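`COC(=O)[c:6]1oc(=O)[cH:5][cH:7][cH:8]1.CO[C:2]#[CH:4]`

Two bonds have to be made, C5-C4 and C6-C2, and none has to be broken, as this drawing of the step has it: `COC(=O)[c:6]1oc(=O)[cH:5][cH:7][cH:8]1.CO[C:2]#[CH:4]>>COC(=O)[C@@:6]12OC(=O)[C@@H:5]([CH:7]=[CH:8]1)[CH:4]=[C:2]2OC`.

The step drawn here, read from left to right, is a Diels-Alder reaction of a 2-pyrone with an alkyne.

The left side holds two molecules. One is a six-membered ring with a single oxygen atom in it. That ring oxygen is bonded to C6 on one side and to a carbonyl carbon on the other, the carbonyl carbon is bonded to C5, and the ring runs on from C5 through C7 and C8 back to C6. The other molecule is methoxyacetylene, with its triple bond between C2 and C4. The right side holds one molecule, a bicyclic compound with C6 and C5 as its bridgeheads. Three bridges of two atoms each join them: the ring oxygen with the carbonyl carbon, C7 with C8, and C2 with C4.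

The new bond C6-C2 joins the carbon that carries the methyl ester to the carbon that carries the methoxy group. C6 has the ring oxygen as a neighbour as well, and it has no hydrogen. The new bond C5-C4 joins two carbons that each carry one hydrogen, and C5 also has the carbonyl carbon as a neighbour. In the pyrone ring, C5-C7 drops to a single bond and C8-C6 drops to a single bond, while C7-C8 rises to a double bond. C4-C2, drawn triple in the alkyne, is drawn double in the product.

A reaction energy is the difference between the separate, relaxed molecules of the two sides; one set of geometries, optimised at B3LYP-D3(BJ)/def2-SVP, serves both levels; the comparison is of electronic energies in the gas phase.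

This step's reaction energy is -41.7 kcal/mol at M06-2X/def2-TZVP and -47.3 kcal/mol at ωB97M-V/def2-TZVP; the shift is -5.6 kcal/mol.

Within the class, over 389 counted steps, the median shift is -4.9 kcal/mol and eight of ten fall between -5.9 kcal/mol and -4.3 kcal/mol; this step, one of those counted, lies inside that span.

For a further step of this class, take 4.9 kcal/mol off its reaction energy at M06-2X/def2-TZVP to estimate the one at ωB97M-V/def2-TZVP, with a margin of 1.0 kcal/mol, as far as that span reaches from the median; it is the shift's spread that the margin measures: how near either level comes to the true value is another matter.

Worked on this step, -41.7 kcal/mol less 4.9 kcal/mol makes -46.6 kcal/mol, where ωB97M-V/def2-TZVP gives -47.3 kcal/mol; the difference, 0.7 kcal/mol, is inside the margin.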